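`C1CC1[N+:3](=[CH2:5])[O-:2].N#C/[CH:4]=[CH:6]\C#N`

I start with the ring where the bonds change: five atoms, C4, C5, N3, O2 and C6. I write the step down as drawn: `C1CC1[N+:3](=[CH2:5])[O-:2].N#C/[CH:4]=[CH:6]\C#N>>N#C[C@@H:4]1[CH2:5][N:3](C2CC2)[O:2][C@@H:6]1C#N`. As drawn, from left to right, this step is a 1,3-dipolar cycloaddition of a nitrone to an alkene.

Now I read each partner. In `C1CC1[N+:3](=[CH2:5])[O-:2]`, C5 is a methylene end, double-bonded to N3. N3 also holds O2 and a cyclopropyl group. The drawing puts a plus on N3 and a minus on O2. In `N#C/[CH:4]=[CH:6]\C#N`, C4 and C6 share the double bond, and each of them carries one cyano group.

Then the right side, `N#C[C@@H:4]1[CH2:5][N:3](C2CC2)[O:2][C@@H:6]1C#N`. I walk round its ring: C4, C5, N3, O2, C6, and back to C4. That is a five-membered ring. The cyclopropyl group is still on N3, and the two cyano groups are still on C4 and C6. The plus and the minus are gone.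

So I can list the changes. Two bonds form: C5-C4 is one new bond, O2-C6 the other. C5-N3 drops to a single bond. C4-C6 drops to a single bond. N3-O2 is drawn single on both sides. I commit to that list. The transition state in the calculation is exo, with the cyano group as reference group.

Now the numbers need a footing. Unless something else is named, barriers are counted from the complex of the two partners and given in electronic energy, in the gas phase, at B3LYP-D3(BJ)/def2-SVP. The bond orders are of Wiberg's kind, in the IAO basis.

I watch two pairs of atoms, C5 with C4 and O2 with C6. How far apart do they stand near the start of the stretch? In the calculation, at 2% of the stretch of the path in which the bonds change, the electronic energy at B3LYP-D3(BJ)/def2-SVP in the gas phase is 2.0 kcal/mol above the complex of the two partners, with C5-C4 at 2.82 Å (bond order 0.05), O2-C6 at 2.53 Å (0.07).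

And what do C5-C4 and O2-C6 show in the middle of the stretch? On the computed path, at 50% of that stretch the energy is 12.7 kcal/mol, with C5-C4 at 2.13 Å (bond order 0.39), O2-C6 at 2.12 Å (0.32). The path goes on beyond the point at 50% of that stretch: the energy there is still 24.4 kcal/mol above the minimum at the product end of the path. The calculation gives a reaction energy of -11.7 kcal/mol between the minima at the two ends of the path, in electronic energy at B3LYP-D3(BJ)/def2-SVP in the gas phase.

Where does the transition state lie? The transition state is reached at 56% of the stretch of the path in which the bonds change. How far have the bond changes come there? Judged by how far the bond changes have come at the transition state, 45% on average (under 40% early, over 60% late), the transition state is central; the per cent of the stretch says where it lies on the way, which is another measure. Along the path the bonds change in one stage.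

How high is the climb to that point? The climb comes out as a 13.2 kcal/mol barrier above the complex of the two partners, in electronic energy at B3LYP-D3(BJ)/def2-SVP in the gas phase. Beside it, the calculation places a 15.6 kcal/mol barrier above the complex of the two partners, in electronic energy at ωB97M-V/def2-TZVP//B3LYP-D3(BJ)/def2-SVP in the gas phase.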